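`C/[N+:3]([CH2-:4])=[CH:2]/[C:1](C)=O.CO/[CH:5]=[CH:7]/C>>CO[C@@H:5]1[C@H:2]([C:1](C)=O)[N:3](C)[CH2:4][C@H:7]1C`

`CC/[CH:2]=[N+:3](/C)[CH2-:4].CO/[CH:5]=[CH:7]/C>>CC[C@@H:2]1[N:3](C)[CH2:4][C@@H:7](C)[C@@H:5]1OC`

Taken from left to right as drawn, each of the two reactions is a 1,3-dipolar cycloaddition of an azomethine ylide to an alkene.

Both reactions take the same alkene, with a methoxy group on C5 and a methyl group on C7, and in both it meets an azomethine ylide built on the same three-atom chain: C2 doubly bonded to N3, N3 carrying a methyl group and a formal plus charge, and C4 a methylene end with a formal minus charge. The ylide and the alkene make up the left-hand side of each reaction. On the right-hand side of each stands one neutral molecule with a five-membered ring of C2, N3, C4, C7 and C5. Two bonds form, C2-C5 and C4-C7, the same in both. No bond breaks: C5-C7 drops to a single bond, C2-N3 drops to a single bond, and the charges on N3 and C4 are gone. The one group that is changed sits on C2, an atom whose bonds change. In the acetyl member it is an acetyl group, joined to C2 through its carbonyl carbon C1; in the ethyl member it is an ethyl group, joined to C2 through its methylene carbon. On the right-hand side each group remains on C2, now a ring atom bonded to C5 and next to N3.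

At neither level is a structure relaxed again: reactants and products stand as optimised at B3LYP-D3(BJ)/def2-SVP; right-hand side less left-hand side, taken between the separate, relaxed molecules of the two sides: that is either member's reaction energy; gas phase and electronic energy are common to the four reaction energies; which member has the lower, that is the more negative, reaction energy is said only for differences above 1.0 kcal/mol.

The acetyl member's reaction energy at B3LYP/def2-SVP amounts to -38.2 kcal/mol, the ethyl member's to -54.7 kcal/mol: a difference of 16.5 kcal/mol, and the ethyl member lies lower.

The acetyl member has a reaction energy of -47.1 kcal/mol at B3LYP-D3(BJ)/def2-SVP, the ethyl member one of -63.8 kcal/mol; the two differ by 16.7 kcal/mol, with the ethyl member the lower.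

Subtracting the acetyl member's reaction energy from the ethyl member's gives the energy of a formal exchange: the ethyl member's reaction forwards, the acetyl member's backwards.

Between B3LYP/def2-SVP and B3LYP-D3(BJ)/def2-SVP the shifts in reaction energy are -8.9 kcal/mol for the acetyl member, -9.1 kcal/mol for the ethyl member; the difference was -16.5 kcal/mol and becomes -16.7 kcal/mol: a change of 0.2 kcal/mol.

For 603 counted pairs from 487 reactions of the class, the median shift of a reaction energy is 7.7 kcal/mol in size, the median change of a difference 0.8 kcal/mol; eight in ten differences change by 1.4 kcal/mol or less; ranking is possible at B3LYP/def2-SVP for 487 pairs: at B3LYP-D3(BJ)/def2-SVP the ranking comes out the same in 442, opposite in 2, too close to call in 43; this pair was itself counted for the class.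

If a pair is a new one of this class, take the difference at B3LYP-D3(BJ)/def2-SVP to be its value at B3LYP/def2-SVP: within 1.4 kcal/mol of that value eight times out of ten; the ranking is kept in 442 of 487 ranked pairs; one reaction energy alone shifts by 7.7 kcal/mol in the median, at least double the 0.8 kcal/mol of a difference; the counts compare one setting with the other and give no verdict on either level.

Carried over unchanged, this pair's difference would be off by 0.2 kcal/mol, within the 1.4 kcal/mol allowed; and the ethyl member keeps the lower reaction energy from B3LYP/def2-SVP to B3LYP-D3(BJ)/def2-SVP.

How often such an estimate holds was counted on some computed cases of the class; for further cases it may hold less often.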